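`C(c1ccccc1)#[C:6][C@:3]1([OH:7])[CH2:5][CH2:1][CH2:4][CH2:9][C@@H:8]1[N:2]1CCc2ccccc2C1`

The part that moves is the all-carbon ring C3-C5-C1-C4-C9-C8 of this molecule: `C(c1ccccc1)#[C:6][C@:3]1([OH:7])[CH2:5][CH2:1][CH2:4][CH2:9][C@@H:8]1[N:2]1CCc2ccccc2C1`. The step is a cyclohexane ring moving out of its chair. C3 carries the hydroxyl oxygen O7 and the alkyne carbon C6, whose triple bond leads out to a phenyl ring. Its ring neighbour C8 carries N2, the nitrogen of a tetrahydroisoquinoline unit. The energies and coordinates rest on the neural network potential OrbMol v2. The drawing fixes the configuration at C3 and C8, yet it leaves open how these groups stand on the ring at the start. Which of them points along the ring axis, and which points outward from the rim? O7 on C3 is equatorial, C6 on C3 is axial and N2 on C8 is equatorial in the starting chair. The path starts from this chair, which need not be the lower one. What shape does the ring reach at the end of the step? A chair stands at the start and a twist-boat at the end. How deep is the pucker at each point? The total pucker of the ring reads 0.60 Å at the saddle, against 0.58 Å in the chair and 0.78 Å in the twist-boat. The methylene carbons C5, C1, C4 and C9 carry hydrogens alone and complete the ring. Numbers mean gas-phase electronic energy, counted from the starting form. The step opens with a climb of 10.7 kcal/mol to the saddle point. The path began from a single starting conformer. The step ends 6.4 kcal/mol above its start. The potential imitates ωB97M-V with def2-TZVPD. Leaving the end form, the ring meets a barrier of 4.3 kcal/mol for the way back. The opposite chair lies beyond this step and was not computed.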